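`CO[c:10]1[cH:7][cH:8][cH:2]c(=O)[o:5]1.CS[C:3]#[CH:4]`

A methoxy group on C10 and a methylthio group on C3 stand on reacting atoms of the two molecules in `CO[c:10]1[cH:7][cH:8][cH:2]c(=O)[o:5]1.CS[C:3]#[CH:4]>>CO[C@:10]12[CH:7]=[CH:8][C@H:2](C(=O)[O:5]1)[C:3](SC)=[CH:4]2`. The step drawn here, read from left to right, is a Diels-Alder reaction of a 2-pyrone with an alkyne. The pyrone is a six-membered ring of five carbons and one oxygen. C10 carries the methoxy group and is bonded to the ring oxygen O5 and to C7. C7 and C8 each carry one hydrogen. C2 also carries one hydrogen, and its second ring neighbour is the unlabelled carbonyl carbon, which is bonded to O5 and closes the lactone. The two reacting ring carbons, C10 and C2, thus stand opposite each other in the ring: C10 is next to the ring oxygen and C2 is next to the carbonyl carbon. The alkyne is terminal: C3 bears the sulfur of the methylthio group, C4 bears a hydrogen, and a triple bond joins them. Two new carbon-carbon bonds form. C2-C3 links the hydrogen-bearing ring carbon to the sulfur-bearing alkyne carbon, and C10-C4 links the methoxy-bearing ring carbon to the terminal alkyne carbon. Within the former pyrone ring, C8-C7 rises to a double bond, while C2-C8 and C7-C10 each drop to a single bond. C3-C4 is left as a double bond. The product is bicyclic, with C10 and C2 as bridgeheads and a new six-membered carbon ring through C7, C8, C3 and C4; the lactone unit spans that ring as the third bridge. C10 now bears the methoxy group, O5, C7 and C4, and C2 bears its hydrogen, C8, C3 and the carbonyl carbon. The geometries come from B3LYP-D3(BJ)/def2-SVP; the barriers, electronic energies in the gas phase, count from the separated molecules. -9.8 kcal/mol: by so much this step's barrier moves from B3LYP/def2-SVP, 27.9 kcal/mol, to B3LYP-D3(BJ)/def2-SVP, 18.1 kcal/mol. Eight of ten of the 77 steps of its class computed alike show a move between -11.0 kcal/mol and -8.9 kcal/mol, with a median of -10.0 kcal/mol: this step lies inside that span. A next step of this class computed alike: its barrier at B3LYP/def2-SVP plus the class's median, give or take 1.1 kcal/mol, is what to expect at B3LYP-D3(BJ)/def2-SVP: it held in eight of ten or more of these steps. On this step itself 27.9 kcal/mol with the median added gives 17.9 kcal/mol, 0.2 kcal/mol from the 18.1 kcal/mol at B3LYP-D3(BJ)/def2-SVP: within that allowance; taken as it is, the barrier at B3LYP/def2-SVP misses that at B3LYP-D3(BJ)/def2-SVP by 9.8 kcal/mol; this step is one of the 77 steps counted.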